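Which bonds have to be made and which broken between the labelled atoms of `C[N-:8][N+:1]#[C:2]C(F)(F)F.[CH2:5]=[CH2:6]>>C[N:8]1[N:1]=[C:2](C(F)(F)F)[CH2:5][CH2:6]1`?

The step drawn here, read from left to right, is a 1,3-dipolar cycloaddition of a nitrile imine to an alkene.

Two bonds form, C2-C5 and N8-C6. No bond is lost outright. C2-N1, triple as drawn, drops to a double bond, and C5-C6 drops to a single bond.

What does the first molecule bring to these changes? In `C[N-:8][N+:1]#[C:2]C(F)(F)F` the reacting atoms C2, N1 and N8 make a chain of three. N1 stands in the middle and carries a formal positive charge, with a triple bond to C2 and a single bond to N8. N8 carries the formal negative charge and a methyl group. C2 carries a trifluoromethyl group and no hydrogen.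

What does the second molecule bring? `[CH2:5]=[CH2:6]` is ethene: C5 and C6 are two methylene ends joined by a double bond, and neither end bears a substituent.

Which atom meets which? The two ends of the chain each take one end of ethene: C2 takes C5, and N8 takes C6. The middle atom, N1, gains no new partner.

What is new in the product, `C[N:8]1[CH2:6][CH2:5][C:2](C(F)(F)F)=[N:1]1`? It holds a ring of five atoms, closed by the new bonds C2-C5 and N8-C6. The formal charges are gone and the molecule is neutral. N8 bears its methyl group and three single bonds, C2 its trifluoromethyl group and a double bond to N1, and C5 and C6 are now methylene groups of the ring.

Barriers from the complex of the two partners, in electronic energy, in the gas phase, on geometries optimised at B3LYP-D3(BJ)/def2-SVP. From the separated molecules this step's barrier at B3LYP-D3(BJ)/def2-SVP reads 1.4 kcal/mol; they first bind to a complex 4.4 kcal/mol below them, and from that complex the barriers here are counted. One caution: in a basis of this size each partner borrows the other's basis functions once the two are close, which lowers the complex and the transition state by a few kcal/mol against the separated molecules (basis-set superposition).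

This step's barrier reads 5.8 kcal/mol at B3LYP-D3(BJ)/def2-SVP and 6.4 kcal/mol at B3LYP-D3(BJ)/def2-TZVP, a move by +0.6 kcal/mol. In its class, 285 steps computed alike, the same change comes to +0.7 kcal/mol in the median and to between +0.1 kcal/mol and +1.5 kcal/mol in eight of ten: this step lies inside that span. Add the class's median to a barrier at B3LYP-D3(BJ)/def2-SVP: in eight of ten or more of these steps the sum lay within 0.8 kcal/mol of the barrier at B3LYP-D3(BJ)/def2-TZVP; on a next step of the class allow for as much. On this step itself 5.8 kcal/mol with the median added gives 6.5 kcal/mol, 0.1 kcal/mol from the 6.4 kcal/mol at B3LYP-D3(BJ)/def2-TZVP: within that allowance; without the median added the miss is 0.6 kcal/mol; this step is itself among the 285 steps counted.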